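The reactant `C[C:8]1=[CH:9]C[C:3](O)=[CH:1]C1` is a six-membered ring with two double bonds that are separated by a methylene group on either side. One of them joins C8 and C9; C8 bears a methyl group and C9 a hydrogen. The other joins C3 and C1; C3 bears a hydroxyl group and C1 a hydrogen. In the product `C[C@:8]12C[C@H:1]1[C@@:3]1(O)C[C@H:9]12` the ring is bridged twice. C8-C1 forms and C3-C9 forms, while C8-C9 drops to a single bond and C3-C1 drops to a single bond. The four reacting atoms make up a ring of four atoms at the transition state, and in the product each of them is bonded to two of the other three.

What would one expect from these drawings alone? The forecaster reasoned that two double bonds are exchanged for two single bonds in a compact cage of small rings, and it reasoned that a thermal addition of one alkene to another would be electronically disfavoured. It expected both features to push the barrier above that of an ordinary pericyclic step. The forecaster concluded that the transition state would be late, with both new contacts already short. On the sequence, the forecaster argued that joining C8 to C1 would leave odd-electron or cationic character on C3, where the hydroxyl oxygen should stabilise it, with the rest expected on C9. The alternative sequence was thought to place that character on C8 and C1, a pairing that the forecaster judged less favourable. It therefore expected C8-C1 to change before C3-C9. The forecaster pictured a stretched open-shell region before the second closure, so that the path would run in two stages.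

Two conventions are needed to follow the computed path: by bond order is meant the Wiberg bond order in the IAO basis, by charge the IAO charge, and energies are given in electronic energy at B3LYP-D3(BJ)/def2-SVP in the gas phase, unless something else is named, and a barrier is counted from the minimum at the reactant end of the path.

The place to look near the reactant end is the pair of contacts across the ring: at 26% of the stretch of the path in which the bonds change the electronic energy at B3LYP-D3(BJ)/def2-SVP in the gas phase is 88.6 kcal/mol above the minimum at the reactant end of the path, with C3-C9 at 2.24 Å (bond order 0.03), C8-C1 at 1.78 Å (0.35). What matters next is the position of the top of the profile. The saddle point corresponds to a barrier of 92.7 kcal/mol in electronic energy above the minimum at the reactant end of the path at B3LYP-D3(BJ)/def2-SVP in the gas phase. A single-point evaluation on the same geometry yields a barrier of 88.7 kcal/mol in electronic energy above the minimum at the reactant end of the path at ωB97M-V/def2-TZVP//B3LYP-D3(BJ)/def2-SVP in the gas phase. As to the height, the blind forecast of 55.0 kcal/mol for the barrier in electronic energy above the minimum at the reactant end of the path at B3LYP-D3(BJ)/def2-SVP in the gas phase was 37.7 kcal/mol too low. Concerning the location of the saddle point, the blind forecast that the transition state would be late does not hold: judged by how far the bond changes have come, the transition state is central.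

Beyond the top, attention turns to the two new bonds of the cage at the product end of the stretch: at 99% of the stretch of the path in which the bonds change the electronic energy at B3LYP-D3(BJ)/def2-SVP in the gas phase is 73.3 kcal/mol above the minimum at the reactant end of the path, with C3-C9 at 1.70 Å (bond order 0.82), C8-C1 at 1.50 Å (0.94). The profile's form can now be addressed: the blind forecast that the path would run in two stages does not hold: the path runs in one stage. The forecast that C8-C1 would change before C3-C9 along the path has the numbers leaning in its favour: they put C8-C1 ahead, though not by enough on every measure for a firm call.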